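Bonds to account for in `COC(OC)[C:6](/[CH:7]=[N:4]/C)=[C:8](C)[CH3:3]>>COC(OC)/[C:6](=[CH:7]/[NH:4]C)[C:8](C)=[CH2:3]`: H3-N4 has to form and H3-C3 has to break. As drawn, from left to right, this step is a [1,5] sigmatropic shift of hydrogen from a methyl group, cis to the imine carbon and facing the lone pair of nitrogen, to the nitrogen of a 1-azadiene, giving a dienamine. The reactant is an open chain with two double bonds: C7-N4 is the imine double bond, C8-C6 is the carbon-carbon double bond, and C6-C7 is the single bond between them. N4 bears a methyl group. C7 bears one hydrogen. C6 bears a dimethoxymethyl group, a carbon with two methoxy groups and one hydrogen. C8 bears two methyl groups; C3 is the carbon of one of them, and H3 is one of its three hydrogens. H3 passes from C3 to N4, the two ends of the five-atom chain C3, C8, C6, C7, N4. In the product N4 bears the former H3 beside its methyl group, C7-N4 drops to a single bond, C6-C7 rises to a double bond, C8-C6 drops to a single bond, and C3-C8 rises to a double bond, which makes C3 a methylene end on C8. The geometries come from B3LYP-D3(BJ)/def2-SVP; the barriers, electronic energies in the gas phase, count from the reactant at its lowest located minimum. This step's barrier is 24.9 kcal/mol at B3LYP/def2-SVP and 24.2 kcal/mol at B3LYP-D3(BJ)/def2-SVP: it moves by -0.7 kcal/mol. Eight of ten of the 193 steps of its class computed alike show a move between -1.4 kcal/mol and -0.4 kcal/mol, with a median of -0.7 kcal/mol: this step lies inside that span. For a next step computed alike expect the barrier at B3LYP-D3(BJ)/def2-SVP within 0.7 kcal/mol of its barrier at B3LYP/def2-SVP plus the class's median: for eight of ten or more of the counted steps the allowance was enough. Before anything is added, this step's two barriers stand 0.7 kcal/mol apart; after the median is added the sum, 24.2 kcal/mol, stands 0.0 kcal/mol away, within the allowance. The 193 steps counted include this step.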